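Question: in the step `N[c:2]1[nH][n:1][cH:5][n:4]1>>N[C+:2](N[N+:1]#[C-:5])[NH-:4]`, which bond comes furthest by the transition state, the ring bond between the hydrogen-bearing carbon and the ring nitrogen next to the amino-bearing carbon, or one of the two bonds to the migrating hydrogen?

Answer. The reactant is a five-membered ring of two carbons and three nitrogens with an amino group on one carbon. The product is an open chain with an isocyanide end. N4-H5 forms, while C5-H5 and N4-C5 break.

Reactant end of the path, transition state, product end: in that order, the Wiberg orders (IAO basis, at B3LYP-D3(BJ)/def2-SVP) of the bonds that change: N4-H5 0.01, 0.22, 0.90; C5-H5 0.94, 0.68, 0.00; N4-C5 1.30, 0.78, 0.02; C5-N1 1.60, 1.99, 2.56; C2-N4 1.45, 1.71, 1.81.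

N4-C5 is the ring bond that opens, N4-H5 the new bond to the hydrogen, and at the transition state N4-C5, which breaks, has gone through 40% of its change in bond order, the most among the bonds that form or break, and N4-H5, which forms, through 24%, the least.

The synchronicity at the transition state is 0.84: it is counted only over the bonds that form or break (N4-H5, C5-H5 and N4-C5), not over those that only change their order, and 1 would mean that all of them have gone through the same share of their change in bond order.

Again reactant end, transition state, product end of the path: the named atoms' IAO charges, at B3LYP-D3(BJ)/def2-SVP, in e: H5 0.15, 0.29, 0.24; C5 0.05, -0.10, -0.11; N4 -0.40, -0.46, -0.51; C2 0.30, 0.31, 0.35; N1 -0.27, -0.14, -0.03.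

C5 is the ring carbon that holds the hydrogen in the reactant and is drawn as the terminal carbon of the isocyanide group in the product, and the largest shift toward negative charge among the named atoms on the way to the transition state is C5's: 0.15 e.

H5 is the hydrogen that leaves this carbon for the neighbouring ring nitrogen, N1 is the ring nitrogen on the other side of the same carbon, drawn triply bonded to it in the product, and the two largest shifts toward positive charge among the named atoms on the way to the transition state are H5's and N1's: 0.14 e and 0.13 e.

The Wiberg orders of an atom's own changing bonds, summed at the reactant end of the path, then at the transition state, then at the product end: C5 (C5-H5, N4-C5 and C5-N1): 3.84, 3.45, 2.58, with a value at the transition state that is neither its lowest nor its highest by as much as 0.10; H5 (N4-H5 and C5-H5): 0.95, 0.90, 0.90, with less than 0.10 between the three.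

For the opening of the ring with the transfer of H5 the calculation gives a barrier of 96.5 kcal/mol in electronic energy above the minimum at the reactant end of the path at ωB97M-V/def2-TZVP//B3LYP-D3(BJ)/def2-SVP in the gas phase.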